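Take the groups on the reacting atoms first, as drawn in `c1csc([C:2]#[N+:6][O-:5])c1.C[C:1](C)=[CH:7]C(F)(F)F>>C[C:1]1(C)[C:2](c2cccs2)=[N:6][O:5][C@@H:7]1C(F)(F)F`. On the left you have C2, which carries a thiophene ring through the ring carbon next to sulfur. C2 is triple-bonded to N6, which has a formal positive charge, and N6 holds O5, with a formal negative charge. In the alkene, C1 carries two methyl groups, while C7 carries one hydrogen and the trifluoromethyl group.

As drawn, from left to right, this step is a 1,3-dipolar cycloaddition of a nitrile oxide to an alkene.

Who bonds to whom? Read the product: C2-C1 forms, O5-C7 forms, C2-N6 drops to a double bond, and C1-C7 drops to a single bond. At the saddle point, the reacting atoms C2, N6, O5, C7 and C1 form a ring.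

The saddle point and the minima on both sides were optimised at B3LYP-D3(BJ)/def2-SVP, and each other level you meet today is a single point on those geometries. So here are your questions. How high is the barrier at each level? And what reaction energy does each level give?

The setting, unless another is named: electronic energy, B3LYP-D3(BJ)/def2-SVP, the gas phase, with a barrier measured from the separated molecules.

Begin with the shifts, and take the two levels that change the basis set alone. Set against B3LYP-D3(BJ)/def2-SVP, B3LYP-D3(BJ)/6-31G(d)//B3LYP-D3(BJ)/def2-SVP lowers the barrier, counted from the separated molecules, by 1.7 kcal/mol; both barriers are in electronic energy in the gas phase. Now the second of the pair: set against B3LYP-D3(BJ)/def2-SVP, B3LYP-D3(BJ)/def2-TZVP//B3LYP-D3(BJ)/def2-SVP raises the barrier, counted from the separated molecules, by 4.1 kcal/mol; both barriers are in electronic energy in the gas phase.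

What happens when the functional changes as well? Three levels answer that for you. Start here: set against B3LYP-D3(BJ)/def2-SVP, M06-2X/def2-TZVP//B3LYP-D3(BJ)/def2-SVP raises the barrier, counted from the separated molecules, by 8.6 kcal/mol; both barriers are in electronic energy in the gas phase. Next, set against B3LYP-D3(BJ)/def2-SVP, ωB97M-V/def2-TZVP//B3LYP-D3(BJ)/def2-SVP raises the barrier, counted from the separated molecules, by 4.7 kcal/mol; both barriers are in electronic energy in the gas phase. And for the third, set against B3LYP-D3(BJ)/def2-SVP, ωB97X-D/6-311+G(d,p)//B3LYP-D3(BJ)/def2-SVP raises the barrier, counted from the separated molecules, by 5.4 kcal/mol; both barriers are in electronic energy in the gas phase.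

So where do the barriers themselves stand? Keep the same order of levels in your notes. On the geometries optimised at B3LYP-D3(BJ)/def2-SVP, the saddle point's and those of the minima on both sides, the barrier in electronic energy above the separated molecules in the gas phase comes to 10.7 kcal/mol at B3LYP-D3(BJ)/def2-SVP, 9.0 kcal/mol at B3LYP-D3(BJ)/6-31G(d), 14.8 kcal/mol at B3LYP-D3(BJ)/def2-TZVP, 19.3 kcal/mol at M06-2X/def2-TZVP, 15.4 kcal/mol at ωB97M-V/def2-TZVP and 16.1 kcal/mol at ωB97X-D/6-311+G(d,p).

Now turn to the two ends of the path, and keep that order once more. The calculation places the product side at a -39.1 kcal/mol reaction energy between the separate, relaxed molecules of the two sides, in electronic energy at B3LYP-D3(BJ)/def2-SVP in the gas phase. Beside it you can write a -43.0 kcal/mol reaction energy between the separate, relaxed molecules of the two sides, in electronic energy at B3LYP-D3(BJ)/6-31G(d)//B3LYP-D3(BJ)/def2-SVP in the gas phase. Your next entry is a -33.2 kcal/mol reaction energy between the separate, relaxed molecules of the two sides, in electronic energy at B3LYP-D3(BJ)/def2-TZVP//B3LYP-D3(BJ)/def2-SVP in the gas phase. With the functional changed, you have a -42.1 kcal/mol reaction energy between the separate, relaxed molecules of the two sides, in electronic energy at M06-2X/def2-TZVP//B3LYP-D3(BJ)/def2-SVP in the gas phase. Then comes a -46.3 kcal/mol reaction energy between the separate, relaxed molecules of the two sides, in electronic energy at ωB97M-V/def2-TZVP//B3LYP-D3(BJ)/def2-SVP in the gas phase. Your last entry is a -42.8 kcal/mol reaction energy between the separate, relaxed molecules of the two sides, in electronic energy at ωB97X-D/6-311+G(d,p)//B3LYP-D3(BJ)/def2-SVP in the gas phase.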